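Problem. Ethane and a ketenimine exchange two hydrogen atoms: `[CH3:1][CH3:5].CC=[C:3]=[NH:8]>>[CH2:1]=[CH2:5].C/C=[CH:3]\[NH2:8]`. How high is the barrier, and which of the two bonds to H5, the one that breaks or the one that forms, is further along at the transition state? Unless something else is named, an energy here is an electronic energy at B3LYP-D3/TZVP in the gas phase, and a barrier is counted from the separate reactants, each as the data set optimised it on its own. The energies are the RGD1 data set's own, at B3LYP-D3/TZVP; the set assigned the saddle point to this reaction with a trained classifier and reports no path followed from it at a DFT level; bond orders and charges are ours, at B3LYP-D3(BJ)/def2-SVP on the data set's geometries.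

Solution. Read the structures as drawn. In `[CH3:1][CH3:5]` the two carbon atoms C1 and C5 are joined by a single bond, and each carries one of the named hydrogen atoms, H1 on C1 and H5 on C5. In `CC=[C:3]=[NH:8]` the carbon atom C3 is doubly bonded both to N8 and to the neighbouring carbon atom that bears the methyl group. In the products, `[CH2:1]=[CH2:5]` has given up both named hydrogen atoms, and `C/C=[CH:3]\[NH2:8]` holds them, the former H5 on C3 and the former H1 on N8.

The list of bonds comes straight from this. C5-H5 breaks and C1-H1 breaks. C3-H5 forms and N8-H1 forms. C5-C1 rises to a double bond, and N8-C3 drops to a single bond. The atoms involved are C1, H1, N8, C3, H5 and C5, so the reacting atoms close a ring of six atoms at the transition state, with each hydrogen atom held between the atom it leaves and the atom it joins.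

Where do the two hydrogen atoms stand in that ring? The calculation gives lengths of 1.29 Å for C3-H5 and 1.37 Å for N8-H1 and 1.39 Å for C5-H5 and 1.31 Å for C1-H1 at the transition state.

How far has each bond to H5 come? Here charges are IAO charges and bond orders are Wiberg bond orders in the IAO basis, at B3LYP-D3(BJ)/def2-SVP on the data set's geometries. For the bond that breaks, C5-H5 stands at 54% of its change in bond order at the transition state, and for the bond that forms, C3-H5 stands at 53% of its change in bond order. On the question asked, C5-H5 and C3-H5 are about equally far along at the transition state. For the second hydrogen atom the calculation shows that C1-H1 stands at 47% of its change in bond order at the transition state, and that N8-H1 stands at 45% of its change in bond order.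

What of the two bonds of the ring that hold no hydrogen? The calculation gives a C5-C1 bond order of 1.33 and an N8-C3 bond order of 1.46.

Where does the saddle point lie between the two sides? Over the ring, the four forming and breaking bonds have made 50% of their change in bond order on average, and the saddle point is central.

How high is the saddle point? The calculation gives a barrier of 49.6 kcal/mol in electronic energy at B3LYP-D3/TZVP in the gas phase (above the separate reactants, each as the data set optimised it on its own).

How do the two sides compare in energy? The calculation gives a reaction energy of 1.4 kcal/mol in electronic energy at B3LYP-D3/TZVP in the gas phase (between the molecules of the two sides, each as the data set optimised it on its own).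

For the back reaction, in which ethene takes the two hydrogen atoms from the enamine, the calculation gives a reverse barrier of 48.2 kcal/mol in electronic energy at B3LYP-D3/TZVP in the gas phase (above the separate products, each as the data set optimised it on its own).

The answer: a barrier of 49.6 kcal/mol in electronic energy at B3LYP-D3/TZVP in the gas phase (above the separate reactants, each as the data set optimised it on its own); C5-H5 and C3-H5 equally far along at the transition state.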